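What can be read off the drawing before anything is computed? In the reactant `COc1ccc([C:1]2=[CH:4][CH2:3][O:8][C:9](=O)[CH2:2]2)cc1` a six-membered ring holds C1, C4, C3, O8, C9 and C2. C1 carries the para-methoxyphenyl group and is joined to C4 by a double bond. C3 is a methylene group between C4 and the ring oxygen O8. C2 is a methylene group between C1 and the carbonyl carbon C9.

As drawn, from left to right, this step is a retro-hetero-Diels-Alder loss of carbon dioxide from a 3,6-dihydro-2-pyranone to a diene.

The right-hand side holds the diene `[CH2:3]=[CH:4][C:1](=[CH2:2])c1ccc(OC)cc1` and carbon dioxide, `O=[C:9]=[O:8]`. Two bonds must break, C2-C9 and C3-O8. O8 stays on C9, so C9 leaves with both its oxygens, and O8-C9 rises to a double bond. C2-C1 and C4-C3 rise to double bonds as well, while C1-C4 drops to a single bond.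

What would a reader of these structures alone expect? The forecaster reasoned that both breaking bonds would gain from delocalisation as they stretch. It reasoned that they would differ in polarity. Stretching C3-O8 should leave a carboxylate-like fragment and an allylic cation. The forecaster argued that this charge could flow through C4 onto C1 and find support in the aryl ring. Stretching C2-C9 would put negative character on an allylic carbon beside an acylium-like cation. The forecaster judged that arrangement much less attractive. It expected C3-O8 to lengthen ahead of C2-C9. The forecaster argued that a free ion pair would be no minimum. It expected a single stage with one saddle and no intermediate. The forecaster pictured one bond well stretched and the other only beginning to go at the saddle. It concluded that the transition state would be central overall. Two sigma bonds would have to break in a ring, and the methoxyaryl group should lower the cost somewhat. From this the forecaster guessed a figure for the barrier.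

Four questions now go to the calculation. How many stages does the path have, how high does it climb, where does its summit lie, and which breaking bond goes ahead?

A sceptic wants the yardstick fixed ahead of any energy: the level is B3LYP-D3(BJ)/def2-SVP in the gas phase and the energies are given in electronic energy, unless something else is named; a barrier is counted from the minimum at the reactant end of the path. Bond changes need a measure too: by bond order is meant the Wiberg bond order in the IAO basis.

Take the path from its reactant end, and take the shape of it at once. How many stages are there?

The blind forecast that the path would run in one stage holds: the path runs in one stage.

The two bonds to watch are the two that break. Where do C2-C9 and C3-O8 stand near the start of the stretch in which the bonds change?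

1% into the stretch of the path in which the bonds change, the electronic energy at B3LYP-D3(BJ)/def2-SVP in the gas phase stands at 10.6 kcal/mol above the minimum at the reactant end of the path; C2-C9 is 1.52 Å long (bond order 0.94), C3-O8 is 1.59 Å long (0.85).

The next thing that has to be known is the height of the summit. The calculation gives the climb to the transition state as a barrier in electronic energy above the minimum at the reactant end of the path at B3LYP-D3(BJ)/def2-SVP in the gas phase that comes to 34.6 kcal/mol. A second method yields a barrier in electronic energy above the minimum at the reactant end of the path at ωB97M-V/def2-TZVP//B3LYP-D3(BJ)/def2-SVP in the gas phase that comes to 40.4 kcal/mol.

The blind forecast of 40.0 kcal/mol for the barrier in electronic energy above the minimum at the reactant end of the path at B3LYP-D3(BJ)/def2-SVP in the gas phase came out 5.4 kcal/mol too high.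

Height alone does not place the summit, so where along the stretch does it stand? The transition state lies at 49% of the stretch of the path in which the bonds change. The blind forecast that the transition state would be central holds: judged by how far the bond changes have come, the transition state is central.

That leaves the question of sequence. Do the two breaking bonds go together, or one after the other? Each bond can be timed by the moment it is midway through its change. C3-O8 reaches half of its change at 35% of the stretch of the path in which the bonds change, and C2-C9 reaches half of its change at 65% of that stretch. The saddle point can be asked the same thing: at the transition state, C2-C9 is less advanced than C3-O8. As for the order of the two bonds, the blind forecast that C3-O8 would change before C2-C9 along the path holds: along the path C2-C9 lags behind C3-O8.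

Past the transition state, what has become of the two breaking bonds, and what is the height at that place?

75% into the stretch of the path in which the bonds change, the electronic energy at B3LYP-D3(BJ)/def2-SVP in the gas phase stands at 27.6 kcal/mol above the minimum at the reactant end of the path; C2-C9 is 2.00 Å long (bond order 0.32), C3-O8 is 2.48 Å long (0.06). At 75% of that stretch the path is not yet at its end: the energy there lies 27.5 kcal/mol above the minimum at the product end of the path. The calculation finds a reaction energy in electronic energy between the minima at the two ends of the path at B3LYP-D3(BJ)/def2-SVP in the gas phase that comes to 0.1 kcal/mol.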